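Bonds to sort out in `CCC/[C:3](C)=[S+:5]/[O-:1].c1cc([C:7]#[CH:8])ccn1>>CCC[C@@:3]1(C)[S:5][O:1][C:7](c2ccncc2)=[CH:8]1`: C3-C8 and O1-C7 are the two that form, and no bond breaks outright. C3-S5 drops to a single bond, and C8-C7 drops to a double bond.

Start with the left-hand reactant. C3 carries a methyl group and a propyl group and is double-bonded to S5. S5 holds the formal plus charge and is singly bonded to O1, which holds the formal minus charge. So the three-atom unit runs C3, S5, O1, and its two ends are the atoms that pick up new bonds. The other reactant is a terminal alkyne: C8 carries the hydrogen, and C7 carries a pyridine ring, attached at the carbon opposite the ring nitrogen. Ends meet ends, and the product ring runs through C3, S5, O1, C7 and C8, five atoms in all.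

Which end goes where can be read off the product as drawn: O1 is bonded to C7, the carbon with the pyridine ring, and C3 is bonded to C8, the carbon with the hydrogen. Now the inventory of the product. S5 and O1 are neutral as drawn, and S5 stands between C3 and O1 with two single bonds. C7 and C8 share a double bond inside the ring, and C8 keeps its hydrogen. C3 holds four different groups (methyl, propyl, S5, C8), so it is a stereocentre, drawn as one configuration. The pyridine ring and the propyl chain are bystanders as drawn.

At the saddle point the reacting atoms form a ring of five atoms.

Energies are electronic, at B3LYP-D3(BJ)/def2-SVP; the barrier is counted from the complex of the two partners; each number in a solvent rests on single points at the gas-phase geometries and is set against the gas phase; 0.5 kcal/mol or less counts as about the same. The calculation gives this ring closure a barrier of 20.4 kcal/mol in the gas phase. The conductor-like model leaves the barrier unchanged to the tenth of a kcal/mol in acetonitrile and raises it by 0.1 kcal/mol in toluene: both count as about the same as in the gas phase. SMD lowers the barrier by 0.5 kcal/mol in acetonitrile and lowers it by 0.3 kcal/mol in toluene: both count as about the same as in the gas phase. For each solvent the two continuum models, the conductor-like one and SMD, give barriers within 0.5 kcal/mol of each other. The charges are IAO charges. The labelled atoms are O1, S5 and C3 of the left-hand reactant and C7 and C8 of the alkyne: C3-C8 and O1-C7 form, C3-S5 drops to a single bond, C8-C7 drops to a double bond, and S5-O1 is drawn single on both sides. The labelled atoms bear 0.30 e less charge, whatever its sign, at the transition state than at the reactant end of the path. Of every 100 steps computed alike whose labelled atoms bear over 0.10 e less charge, signs aside, at the transition state, acetonitrile in the conductor-like model lowers the barrier in 30, leaves it about the same in 35 and raises it in 35: this step is one of the 35 with about the same barrier; in SMD acetonitrile leaves this step's barrier about the same. For steps of this kind the more reliable ωB97M-V/def2-TZVP puts the gas-phase barrier about 7 kcal/mol higher than B3LYP-D3(BJ)/def2-SVP does, which would make it about 27 kcal/mol for this step.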